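`N[C:6](=O)[N+:7]([C:1](=[CH2:8])[CH2-:2])=[CH2:3]`

C2-C6 is the bond to form and C6-N7 the bond to break in `N[C:6](=O)[N+:7]([C:1](=[CH2:8])[CH2-:2])=[CH2:3]>>N[C:6](=O)[CH2:2][C:1](=[CH2:8])[N:7]=[CH2:3]`. A carbon-carbon bond forms and a carbon-nitrogen bond breaks: this pattern the step shares with the other members of its class, steps that start from one molecule, all from a public data set, all recomputed at one level. Of a structure only the changing bonds, and which of them have an atom in common, decide on membership; 10 non-hydrogen atoms is the largest member's size.

The starting material is one molecule, neutral overall, that carries two formal charges. N7 bears the plus charge and has three neighbours. C3 is a methylene end joined to N7 by a double bond. C6 is a carbonyl carbon that holds its oxygen and an amino group, and its third bond goes to N7. The third neighbour, C1, is the central carbon of a three-carbon unit: it carries the terminal methylene C8 by a double bond and is joined by a single bond to C2. C2 is a methylene carbon with the minus charge. In the reactant, C2 and C6 are linked through the two atoms C1 and N7. In the step, C2-C6 forms and C6-N7 breaks, and the carbonyl carbon takes C2 as its partner in place of N7. The product has no formal charges: C2 now bears a primary amide group and stands between C6 and C1, and the uncharged N7 keeps C3 and C1 as its two neighbours.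

Measured from the minimum at the reactant end of the path, the two barriers share one level, B3LYP-D3(BJ)/def2-SVP in the gas phase, which also gave geometries and harmonic frequencies; in this class one molecule passes through the saddle point. At absolute zero the vibrations still hold energy, the zero-point energy; its change up to the saddle point corrects the electronic barrier. This step has an electronic barrier of 17.0 kcal/mol; with zero-point energy it stands at 16.6 kcal/mol: a correction of -0.4 kcal/mol. The class is counted over 135 steps: their median correction is -1.7 kcal/mol, and four in five of them fall between -2.8 kcal/mol and -1.0 kcal/mol; the step told here lies over that range. An estimate for a further step of the class: its electronic barrier with 1.7 kcal/mol taken off, give or take 1.1 kcal/mol; at least four counted steps in five bear that out. Applied here the rule yields 15.3 kcal/mol, the calculation 16.6 kcal/mol; that leaves 1.3 kcal/mol, which is outside the margin.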